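In `COC(=O)[CH:8]=[N+:3]=[N-:9].C[C:5]([N+](=O)[O-])=[CH2:1]>>COC(=O)[C@@H:8]1[N:3]=[N:9][C@@:5](C)([N+](=O)[O-])[CH2:1]1`, the bonds to be made are C8-C1 and N9-C5.

The step drawn here, read from left to right, is a 1,3-dipolar cycloaddition of a diazo compound to an alkene.

What stands on the left side? One molecule is methyl diazoacetate. Its C8 carries one hydrogen and the methyl ester group and is double-bonded to N3, which bears a formal positive charge. N3 is double-bonded in turn to the terminal N9, which bears a formal negative charge. The other molecule is an alkene with a methylene end, C1, double-bonded to C5, and C5 carries a methyl group and a nitro group.

Which bonds are gone on the product side? No pair of bonded atoms comes apart. C8-N3 drops to a single bond, and C1-C5 drops to a single bond. The formal charges on N3 and N9 are gone as well.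

What stands on the right side? The product is a single molecule with a ring of five atoms, read round as C8, N3, N9, C5, C1, and with a double bond between N3 and N9. C1 is a ring methylene between C8 and C5. C5 bears no hydrogen, and its four neighbours are C1, N9, the methyl carbon and the nitrogen of the nitro group. C8 and C5 are stereocentres, each drawn with a defined configuration.

By reaction energy is meant the difference between the separate, relaxed molecules of the two sides; the comparison is of electronic energies in the gas phase; only the level of the energy changes: the geometries are those of B3LYP-D3(BJ)/def2-SVP.

For this step the calculation gives a reaction energy of -26.6 kcal/mol at B3LYP-D3(BJ)/def2-SVP and of -21.2 kcal/mol at B3LYP-D3(BJ)/def2-TZVP; that is a shift of +5.4 kcal/mol.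

Among the 719 steps counted for this class, shifts run from +3.8 kcal/mol to +6.3 kcal/mol in eight cases of ten, with a median of +4.7 kcal/mol; among those counted, this step lies inside that span.

Given a further step of the class, the reaction energy at B3LYP-D3(BJ)/def2-TZVP is estimated as the one at B3LYP-D3(BJ)/def2-SVP plus 4.7 kcal/mol, give or take 1.6 kcal/mol (how far the span above reaches from its median); it is the shift's spread that the margin measures: how near either level comes to the true value is another matter.

On this step: -26.6 kcal/mol plus 4.7 kcal/mol gives -21.9 kcal/mol; the value computed at B3LYP-D3(BJ)/def2-TZVP is -21.2 kcal/mol; 0.7 kcal/mol apart, inside the margin. For steps of this kind the more reliable ωB97M-V/def2-TZVP puts the reaction energy about 11 kcal/mol lower than B3LYP-D3(BJ)/def2-TZVP does, which would make it about -32 kcal/mol for this step.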